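The alcohol `FC(F)[CH2:1][OH:8]` carries on C1 a difluoromethyl group, the hydrogen H1 and the hydroxyl oxygen O8, which holds H8. The ketone `Fc1c(F)c(F)c([C:5](C(F)F)=[O:4])c(F)c1F` has its carbonyl carbon C5 flanked by a pentafluorophenyl ring and another difluoromethyl group, with O4 as the carbonyl oxygen. Each reacting carbon thus stands next to a carbon that bears two fluorines. The step as drawn is `FC(F)[CH2:1][OH:8].Fc1c(F)c(F)c([C:5](C(F)F)=[O:4])c(F)c1F>>FC(F)[CH:1]=[O:8].Fc1c(F)c(F)c([C@H:5](C(F)F)[OH:4])c(F)c1F`. As drawn, from left to right, this step is an uncatalysed transfer of two hydrogens from an alcohol to a carbonyl group. Two bonds form, H1-C5 and H8-O4, and two break, H1-C1 and O8-H8. C1-O8 rises to a double bond, and C5-O4 drops to a single bond. The carbon skeletons stay intact: C1 keeps its difluoromethyl group, and C5 keeps both the ring and its difluoromethyl group. In the product alcohol, C5 bears four different substituents. Each side of the arrow holds one alcohol and one carbonyl compound.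

The saddle point of this step and the minima on both sides were optimised at B3LYP-D3(BJ)/def2-SVP; every other level here is a single point on those geometries. How high does the barrier stand at each level? What does each further level do to it? What reaction energy does each level give? For the energies, unless something else is named, barriers are counted from the separated molecules and given in electronic energy, in the gas phase, at B3LYP-D3(BJ)/def2-SVP.

Take first the level that differs from the geometry's own in the functional alone. Set against B3LYP-D3(BJ)/def2-SVP, PBE0-D3(BJ)/def2-SVP//B3LYP-D3(BJ)/def2-SVP lowers the barrier, counted from the separated molecules, by 1.7 kcal/mol; both barriers are in electronic energy in the gas phase. The second single point changes both the functional and the basis set. Set against B3LYP-D3(BJ)/def2-SVP, ωB97X-D/def2-TZVP//B3LYP-D3(BJ)/def2-SVP raises the barrier, counted from the separated molecules, by 10.9 kcal/mol; both barriers are in electronic energy in the gas phase. The third single point uses a basis set of another family. Set against B3LYP-D3(BJ)/def2-SVP, M06-2X/6-311+G(d,p)//B3LYP-D3(BJ)/def2-SVP raises the barrier, counted from the separated molecules, by 9.8 kcal/mol; both barriers are in electronic energy in the gas phase.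

What are the barriers themselves? The geometry's own level supplies a 20.4 kcal/mol barrier above the separated molecules, in electronic energy at B3LYP-D3(BJ)/def2-SVP in the gas phase. The first single point gives an 18.7 kcal/mol barrier above the separated molecules, in electronic energy at PBE0-D3(BJ)/def2-SVP//B3LYP-D3(BJ)/def2-SVP in the gas phase. The second single point gives a 31.3 kcal/mol barrier above the separated molecules, in electronic energy at ωB97X-D/def2-TZVP//B3LYP-D3(BJ)/def2-SVP in the gas phase. The third single point gives a 30.2 kcal/mol barrier above the separated molecules, in electronic energy at M06-2X/6-311+G(d,p)//B3LYP-D3(BJ)/def2-SVP in the gas phase.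

Now the two sides of the arrow. The geometry's own level places between them a reaction energy that comes to 0.6 kcal/mol between the separate, relaxed molecules of the two sides, in electronic energy at B3LYP-D3(BJ)/def2-SVP in the gas phase. The first single point gives a reaction energy that comes to 0.8 kcal/mol between the separate, relaxed molecules of the two sides, in electronic energy at PBE0-D3(BJ)/def2-SVP//B3LYP-D3(BJ)/def2-SVP in the gas phase. The second single point gives a reaction energy that comes to 0.5 kcal/mol between the separate, relaxed molecules of the two sides, in electronic energy at ωB97X-D/def2-TZVP//B3LYP-D3(BJ)/def2-SVP in the gas phase. The third single point gives a reaction energy that comes to 0.0 kcal/mol between the separate, relaxed molecules of the two sides, in electronic energy at M06-2X/6-311+G(d,p)//B3LYP-D3(BJ)/def2-SVP in the gas phase.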